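Look at the two reactants as drawn before you think about any energy. The ylide `C/[N+:3]([CH2-:6])=[CH:8]\C#N` has an unsubstituted methylene end, C6, and a second carbon end, C8, which bears a cyano group; N3 between them carries a methyl group. Its partner in the nitro member is `C/[CH:9]=[CH:1]/[N+](=O)[O-]`, with a methyl group on C9 and the nitro group on C1. In the cyano member the partner is `C/[CH:9]=[CH:1]/C#N`, and C1 bears a cyano group. What must happen? C8-C9 forms and C6-C1 forms, and a pyrrolidine ring closes, here for the nitro member: `C/[N+:3]([CH2-:6])=[CH:8]\C#N.C/[CH:9]=[CH:1]/[N+](=O)[O-]>>C[N:3]1[CH2:6][C@H:1]([N+](=O)[O-])[C@@H:9](C)[C@@H:8]1C#N`. Where does the varied group sit? Directly on C1, an atom that receives a new bond.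

What would you say from the structures alone? A forecaster reasoned that both groups should make the alkene a better taker of electrons, and that the nitro group should do this more strongly. It reasoned that the nitro group could carry more negative charge at the saddle point. The forecaster thought that the space demands of the two groups would not undo this advantage at the open methylene end. The forecaster therefore expected the nitro member to have the lower barrier.

A word on conventions: the level is ωB97M-V/def2-TZVP//B3LYP-D3(BJ)/def2-SVP in the gas phase and the energies are given in electronic energy, unless something else is named; a barrier is counted from the separated molecules. On the order of the two members, the blind forecast that the nitro member would have the lower barrier holds: the barrier in electronic energy above the separated molecules at ωB97M-V/def2-TZVP//B3LYP-D3(BJ)/def2-SVP in the gas phase for the nitro member, -5.1 kcal/mol, is lower than that for the cyano member, -2.3 kcal/mol. The blind forecast of 3.5 kcal/mol for the gap by which the nitro member would lie below the other, both barriers taken in electronic energy above the separated molecules at ωB97M-V/def2-TZVP//B3LYP-D3(BJ)/def2-SVP in the gas phase, came out 0.7 kcal/mol too large, which counts as a hit. Stated as a plain difference, the barrier in electronic energy above the separated molecules at ωB97M-V/def2-TZVP//B3LYP-D3(BJ)/def2-SVP in the gas phase of the nitro member lies 2.8 kcal/mol below that of the cyano member.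

Now go into the two transition states, both endo. You need one definition here: by bond order is meant the Wiberg bond order in the IAO basis, by charge the IAO charge, at B3LYP-D3(BJ)/def2-SVP. The varied group stands on C1. The bond to ask about is C6-C1. How far has it come? In the calculation, the share of its change in bond order that C6-C1 has made at the transition state of the nitro member, 18%, is smaller than that at the transition state of the cyano member, 24%. And the atom C1 itself? There the charge on C1 at the transition state of the cyano member, -0.24 e, is more negative than that at the transition state of the nitro member, -0.17 e. For the other reacting atoms and the other new bond, the two members are about the same in the share of its change in bond order that C8-C9 has made, the charge on C8, the charge on C6 and the charge on C9, all at the transition state. As to the place of the saddle point on the path, the transition state is early in both members. Where does the step end? For the products, the reaction energy in electronic energy between the separate, relaxed molecules of the two sides at ωB97M-V/def2-TZVP//B3LYP-D3(BJ)/def2-SVP in the gas phase for the cyano member, -61.8 kcal/mol, is higher than that for the nitro member, -64.0 kcal/mol. At the level of the geometries themselves, the barrier in electronic energy above the separated molecules at B3LYP-D3(BJ)/def2-SVP in the gas phase for the nitro member, -8.6 kcal/mol, is lower than that for the cyano member, -4.8 kcal/mol.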